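Start with the groups on and next to the reacting atoms, as drawn: `C/[N+:2]([O-:9])=[CH:3]/c1ccc(F)cc1.C[C:4]#[CH:8]>>C[N:2]1[O:9][C:4](C)=[CH:8][C@H:3]1c1ccc(F)cc1`. The step drawn here, read from left to right, is a 1,3-dipolar cycloaddition of a nitrone to an alkyne. What sits on the nitrone? N2 carries a methyl group and a formal positive charge, O9 carries a formal negative charge, and C3 carries one hydrogen and a para-fluorophenyl group. And on the alkyne? C4 carries a methyl group, and C8, the terminal carbon, carries one hydrogen. Which atoms become bonded? O9 bonds to the methyl-bearing carbon C4, and C3 bonds to the hydrogen-bearing carbon C8, so C3-C8 and O9-C4 are the two new bonds. What happens to the multiple bonds? C3-N2 drops to a single bond, and the triple bond C4-C8 becomes a double bond. The drawn product has a five-membered ring, and N2 and O9 carry no formal charge there. C3, bonded in the product to N2, C8, the para-fluorophenyl group and hydrogen, is a stereocentre, drawn with one configuration. Barriers are told in electronic energy, at B3LYP-D3(BJ)/def2-SVP; each barrier stands above the separated molecules; every structure stays as optimised in the gas phase; a solvent model changes the energy alone. In the gas phase this step's barrier is 12.0 kcal/mol; in a conductor-like polarizable continuum model of acetonitrile it is 16.0 kcal/mol, a shift of +4.0 kcal/mol with the change of medium. Looking at all 473 counted steps of this class, this change of medium moves the barrier by +3.8 kcal/mol in the median; +2.3 kcal/mol to +5.1 kcal/mol covers eight of ten steps; this step is one of the counted; it lies within that span. Turning to a further step of this class, the barrier in the conductor-like model of acetonitrile is estimated as the one in the gas phase plus 3.8 kcal/mol; that estimate has a margin of 1.5 kcal/mol (so far does the span reach from its median); the margin speaks of the shift alone and leaves open whether the continuum model is right. Carried out on this step, the rule gives 12.0 kcal/mol plus 3.8 kcal/mol, that is 15.8 kcal/mol; the calculation in the conductor-like model of acetonitrile gives 16.0 kcal/mol, a distance of 0.2 kcal/mol, inside the margin; without the 3.8 kcal/mol of the rule the gap is 4.0 kcal/mol.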